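Question: for the step `CC[C:6]1=[CH:4][CH2:8][O:3][S@@:9](=O)[CH2:2]1>>CC[C:6]([CH:4]=[CH2:8])=[CH2:2].O=[S:9]=[O:3]`, which bonds change, what does the transition state look like, and how high is the barrier?

The forecaster pictured the six-membered ring of the starting sultine opening into a conjugated diene and sulfur dioxide. The step drawn here, read from left to right, is a retro-hetero-Diels-Alder loss of sulfur dioxide from a sultine to a diene.

The drawing fixes the bookkeeping. The ring of `CC[C:6]1=[CH:4][CH2:8][O:3][S@@:9](=O)[CH2:2]1` runs through C2, C6, C4, C8, O3 and S9, with a double bond between C6 and C4, an ethyl group on C6 and a further oxygen on S9. Two bonds break, C2-S9 and C8-O3. In the drawn products, C2-C6 rises to a double bond and C4-C8 rises to a double bond, while C6-C4 drops to a single bond. O3-S9 rises to a double bond in the departing sulfur dioxide, and the carbon skeleton leaves as `C=CC(=C)CC`.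

The forecaster reasoned that C2-S9 was long and weak to begin with and would stretch furthest. It judged C8-O3 to be shorter and stronger and expected it to lengthen less. The forecaster argued that weak heteroatom bonds and a very stable departing fragment should keep the barrier beneath that of the all-carbon analogue, but that breaking two bonds should still cost real energy. The forecaster concluded that the transition state would be central, roughly midway between the closed ring and the separated pieces.

Now the calculation, beginning with the geometry of the two bonds that break. The optimised ring has C2-S9 at 1.90 Å at the reactant end of the path and C8-O3 at 1.45 Å. The saddle point on the path has a single imaginary frequency of 376i cm-1, and there the reacting atoms form a ring of six atoms in an exo arrangement. This structure holds C2-S9 at 2.28 Å at the transition state, and the forecast of 2.45 Å for C2-S9 is 0.17 Å longer than the calculated value. For the carbon-oxygen bond it holds C8-O3 at 1.99 Å, and the forecast of 1.95 Å for C8-O3 is 0.04 Å shorter than the calculated value and counts as a hit. The guess that C2-S9 would stretch furthest and C8-O3 less does not hold: it is C8-O3 that has lengthened more. The motion across the saddle point comes next. C2-S9 makes up 25% of the stretching of the two breaking bonds in the imaginary mode, and C8-O3 makes up 75% of the stretching of the two breaking bonds in the imaginary mode.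

Lengths are one measure of the change, and bond orders are another. Here by bond order is meant the Wiberg bond order in the IAO basis, by charge the IAO charge, at B3LYP-D3(BJ)/def2-SVP. The bond order of C2-S9 at the transition state, 0.43, and that of C8-O3, 0.39, are about the same. Along the carbon chain, the same structure has a bond order of 1.37 for C2-C6 at the transition state, a bond order of 1.43 for C4-C8 and a bond order of 1.40 for C6-C4. The link between the ring oxygen and sulfur stands with a bond order of 1.12 for O3-S9. What does this come to as progress along the path? C2-S9 has made 51% of its change in bond order, and C8-O3 has made 59% of its change in bond order. On average the two breaking bonds stand at 55% of their change in bond order. The blind forecast that the transition state would be central holds: the transition state is central.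

The charges on the atoms that part company come next, each beside its value in the ring. The departing oxygen goes from -0.56 e on O3 at the reactant end of the path to -0.68 e on O3 at the transition state. Its partner across the breaking bond goes from -0.06 e on C8 at the reactant end of the path to -0.12 e on C8 at the transition state. The sulfur atom goes from 1.24 e on S9 at the reactant end of the path to 1.25 e on S9 at the transition state, and its carbon partner goes from -0.41 e on C2 at the reactant end of the path to -0.36 e on C2 at the transition state.

As for the course of the reaction, the path has a single stage. That leaves the energies of this one stage. What follows is free energy (low modes after Grimme, 1 atm) at ωB97M-V/def2-TZVP on geometries from B3LYP-D3(BJ)/def2-SVP in the gas phase wherever nothing else is named, with each barrier counted from the minimum at the reactant end of the path. The two ends of the path are separated by a reaction energy of 0.8 kcal/mol in free energy (low modes after Grimme, 1 atm) between the minima at the two ends of the path at ωB97M-V/def2-TZVP//B3LYP-D3(BJ)/def2-SVP in the gas phase.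

What does a surrounding medium do to the climb? Going from the gas phase to the SMD (solvation model based on density) continuum model of acetonitrile at B3LYP-D3(BJ)/def2-SVP, in electronic energy, moves the barrier, counted from the reactant at its lowest located minimum, by 0.0 kcal/mol, which counts as about the same. For the second medium, going from the gas phase to the SMD (solvation model based on density) continuum model of toluene at B3LYP-D3(BJ)/def2-SVP, in electronic energy, moves the barrier, counted from the reactant at its lowest located minimum, by 0.1 kcal/mol, which counts as about the same.

How high, then, is the barrier across the methods? The barrier in free energy (low modes after Grimme, 1 atm) above the minimum at the reactant end of the path in the gas phase, always with the saddle point and the minima on both sides as optimised at B3LYP-D3(BJ)/def2-SVP, comes to 16.3 kcal/mol at B3LYP-D3(BJ)/def2-SVP, 22.0 kcal/mol at M06-2X/def2-TZVP, 22.4 kcal/mol at ωB97X-D/6-311+G(d,p), 24.2 kcal/mol at ωB97X-D/def2-SVP and 21.5 kcal/mol at ωB97M-V/def2-TZVP. The blind forecast of 26.0 kcal/mol for the barrier in free energy (low modes after Grimme, 1 atm) above the minimum at the reactant end of the path at ωB97M-V/def2-TZVP//B3LYP-D3(BJ)/def2-SVP in the gas phase lies 4.5 kcal/mol over the calculated value.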